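Which bonds are made and which are lost in the step `[CH:4]#[N+:3][NH-:6].c1ccc(/[CH:1]=[N:2]/c2ncco2)cc1>>c1ccc([C@@H:1]2[NH:6][N:3]=[CH:4][N:2]2c2ncco2)cc1`, and where does this step stand in its class?

In the nitrile imine `[CH:4]#[N+:3][NH-:6]`, C4 is the end carbon and carries one hydrogen, N3 is the central atom with the formal positive charge, and N6 is the end nitrogen, with one hydrogen and the formal negative charge. In the imine `[CH:1](=[N:2]\c1ncco1)/c1ccccc1`, C1 carries a hydrogen and a phenyl ring. N2 carries an oxazole ring, attached through the ring carbon that stands between the ring oxygen and the ring nitrogen. The step drawn here, read from left to right, is a 1,3-dipolar cycloaddition of a nitrile imine to an imine.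

The product is `[CH:4]1=[N:3][NH:6][C@@H:1](c2ccccc2)[N:2]1c1ncco1`, a neutral molecule with a new five-membered ring of three nitrogens and two carbons, running C1, N6, N3, C4, N2 and back to C1. Two bonds form. C4-N2 joins the end carbon of the nitrile imine to the imine nitrogen, and N6-C1 joins its end nitrogen to the imine carbon. No bond of the drawing is gone. C4-N3, a triple bond in the reactant, is a double bond in the product, and N2-C1 drops to a single bond. The formal charges on N3 and N6 are absent from the product. N2 is now bonded to three carbons: C1, C4 and the oxazole carbon. C1 bears four different groups, the hydrogen, the phenyl ring, N2 and N6, and is drawn as a stereocentre of one configuration.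

The comparison is of electronic energies in the gas phase; one set of geometries, optimised at B3LYP-D3(BJ)/def2-SVP, serves both levels; a reaction energy is the difference between the separate, relaxed molecules of the two sides. This step's reaction energy is -57.5 kcal/mol at M06-2X/def2-TZVP and -60.5 kcal/mol at ωB97M-V/def2-TZVP; the shift is -3.0 kcal/mol. Among the 49 steps counted for this class, shifts run from -3.2 kcal/mol to -1.9 kcal/mol in eight cases of ten, with a median of -2.6 kcal/mol; this step is among those counted and lies inside that span. Given a further step of the class, its reaction energy at M06-2X/def2-TZVP less 2.6 kcal/mol stands for the one at ωB97M-V/def2-TZVP; the margin is 0.7 kcal/mol (how far the span above reaches from its median); it is the shift's spread that the margin measures: how near either level comes to the true value is another matter. Applied to this step, the rule turns -57.5 kcal/mol into -60.1 kcal/mol (less 2.6 kcal/mol); the value computed at ωB97M-V/def2-TZVP is -60.5 kcal/mol; 0.4 kcal/mol apart, inside the margin.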